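`CN(O)[C:4](=[CH2:7])[CH2:3][CH2:8][NH2:2]`

C4 of the reactant has three neighbours: a nitrogen bearing a methyl and a hydroxyl group, the methylene end C7 held by a double bond, and the methylene C3, which leads through the methylene C8 to the primary amino group at N2. The step as drawn is `CN(O)[C:4](=[CH2:7])[CH2:3][CH2:8][NH2:2]>>CN(O)[C:4]([CH3:7])=[CH2:3].[NH:2]=[CH2:8]`. The bonds that change in this step: a carbon-hydrogen bond forms, a carbon-carbon bond breaks, a hydrogen-nitrogen bond breaks, a carbon-carbon single bond becomes a double bond, a carbon-nitrogen single bond becomes a double bond and a carbon-carbon double bond becomes a single bond; the members of its class, steps that start from one molecule, drawn from two public data sets and recomputed here, share this pattern. The class takes in which changing bonds share an atom and leaves out all else in a structure; in size the members go up to 10 non-hydrogen atoms. One molecule gives two, and the cut runs through the chain: the C3-C8 bond breaks. H2, one of the two hydrogens on N2, passes to C7: the N2-H2 bond breaks and the C7-H2 bond forms. C8-N2 rises to a double bond, C3-C4 rises to a double bond and C4-C7 drops to a single bond. Neither the reactant nor the products contain a ring as drawn, and no atom bears a formal charge. At the saddle point the reacting atoms form a ring of six atoms: C3, C4, C7, H2, N2 and C8. The alkene product `[CH2:3]=[C:4]([CH3:7])N(C)O` has C3 as its methylene end and C7 as a methyl group on C4, and the second product `[CH2:8]=[NH:2]` is methanimine, in which N2 bears one hydrogen and C8 two. Both barriers are electronic energies in the gas phase, counted from the minimum at the reactant end of the path, on geometries from B3LYP-D3(BJ)/def2-SVP. From M06-2X/def2-TZVP to ωB97M-V/def2-TZVP this step's barrier goes from 48.5 kcal/mol to 49.2 kcal/mol: by +0.7 kcal/mol. Eight of ten of the 62 steps of its class computed alike show a move between -0.2 kcal/mol and +2.1 kcal/mol, with a median of +1.4 kcal/mol: this step lies inside that span. The class's median move, +1.4 kcal/mol, is smaller than the allowance, so it is the allowance that counts; what carries over to a next step computed alike is the barrier at M06-2X/def2-TZVP plus the class's median, with an allowance of 1.6 kcal/mol, as an estimate of the barrier at ωB97M-V/def2-TZVP: in the class itself that held for eight of ten or more of the steps. If nothing is added, this step's barrier at M06-2X/def2-TZVP is 0.7 kcal/mol off the one at ωB97M-V/def2-TZVP; adding the median gives 49.9 kcal/mol and leaves 0.7 kcal/mol: within the allowance. The 62 steps counted include this step.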